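`COc1ccc(/[C:9](=[N:3]\C)[N:2]=[N+:4]=[N-:8])cc1>>COc1ccc(-[c:9]2[n:3](C)[n:8][n:4][n:2]2)cc1`

`CC(C)(C)/[C:9](=[N:3]\C)[N:2]=[N+:4]=[N-:8]>>CC(C)(C)[c:9]1[n:3](C)[n:8][n:4][n:2]1`

Read from left to right, both reactions drawn here are of one class: each is an azide-tetrazole ring closure.

Both the 4-methoxyphenyl member and the tert-butyl member share one reacting core: a carbon, C9, double-bonded to the nitrogen N3 and single-bonded to the azide chain N2, N4, N8. N3 carries a methyl group, N4 bears a formal positive charge and the terminal N8 a formal negative charge. Each molecule is an imidoyl azide, and each reaction turns one molecule into one molecule. The one bond drawn as new is N3-N8, which joins the imine nitrogen to the end of the azide chain, and no bond breaks. In the same step, N3-C9 and N2-N4 drop to single bonds and C9-N2 rises to a double bond. The one group that is changed sits on C9: an aryl ring bearing a methoxy group para to C9 in the 4-methoxyphenyl member, a tert-butyl group in the tert-butyl member. C9 is no end of the new bond; it is bonded directly to N3, which is one end of it. Each product is a tetrazole, a five-membered ring of one carbon and four nitrogen atoms, with no formal charges. Around the ring the atoms run C9, N3, N8, N4, N2, with the methyl group on N3 and the changed group on C9.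

Either member's barrier starts from the reactant at its lowest located minimum; no structure is optimised anew in the solvent model: the geometries are the gas-phase ones; the numbers compared are electronic energies at B3LYP-D3(BJ)/def2-SVP; at 1.0 kcal/mol or less a gap counts as too close to call. The barriers in the gas phase are 12.8 kcal/mol for the 4-methoxyphenyl member and 11.7 kcal/mol for the tert-butyl member; the tert-butyl member's is the lower by 1.1 kcal/mol. For the 4-methoxyphenyl member the barrier in a conductor-like polarizable continuum model of acetonitrile is 12.2 kcal/mol, for the tert-butyl member it is 10.9 kcal/mol; the tert-butyl member's is the lower by 1.3 kcal/mol. The 4-methoxyphenyl member's barrier moves by -0.6 kcal/mol from the gas phase to the conductor-like model of acetonitrile, the tert-butyl member's by -0.8 kcal/mol; taken as the tert-butyl member's barrier less the 4-methoxyphenyl member's, the gap is -1.1 kcal/mol in the gas phase and -1.3 kcal/mol in the conductor-like model of acetonitrile, a move of 0.2 kcal/mol. For the 424 pairs counted in this class, which 368 reactions make up, barriers move by 1.0 kcal/mol in the median, gaps by 0.3 kcal/mol, each taken without its sign; in eight of ten pairs the gap moves by 0.5 kcal/mol at most; 82 of the pairs have a gap that is called in the gas phase: in the conductor-like model of acetonitrile the order is kept in 59 of these, turned round in none and too close to call in 23; the count takes in this pair too. When a further pair of the class is taken up, the gap in the conductor-like model of acetonitrile is estimated as the gap in the gas phase, plus or minus 0.5 kcal/mol in eight cases of ten; a barrier by itself moves by 1.0 kcal/mol in the median, at least twice as far as a gap (0.3 kcal/mol); what is counted is what the change of medium does to a pair's gap, not the error of the continuum model. The gap of this pair moves by 0.2 kcal/mol, which lies within the 0.5 kcal/mol that covers eight cases of ten; the order of the two holds, with the tert-butyl member the lower in the gas phase as in the conductor-like model of acetonitrile.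

How often such an estimate holds was counted on some computed cases of the class; for further cases it may hold less often.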